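`C[c:3]1[cH:6][cH:8]c(=O)o[cH:1]1.CC(C)(C)[C:4]#[CH:2]>>CC(C)(C)[C:4]1=[CH:2][C@H:1]2OC(=O)[C@@H:8]1[CH:6]=[C:3]2C`

`C[c:3]1[cH:6][cH:8]c(=O)o[cH:1]1.c1csc([C:4]#[CH:2])c1>>C[C:3]1=[CH:6][C@@H:8]2C(=O)O[C@H:1]1[CH:2]=[C:4]2c1cccs1`

As drawn, from left to right, either reaction is a Diels-Alder reaction of a 2-pyrone with an alkyne.

The single change between the two structures is the group on C4 of the alkyne: three methyl groups on a quaternary carbon in the tert-butyl member, a five-membered sulfur ring joined through the carbon beside sulfur in the 2-thienyl member. The pyrone partner is the same in both. It is a six-membered ring of five carbons and one oxygen, with a carbonyl beside that oxygen and a methyl group on one ring carbon. That methyl group stands on C3. Going round the ring from there, we meet C6, C8, the carbonyl carbon, the ring oxygen, C1, and then C3 again. The four carbons C1, C3, C6 and C8 are the diene. The alkyne is terminal: C2 carries a hydrogen, and C4 carries the changed group. Two bonds form in both members: C8-C4 and C1-C2. The drawing shows no bond breaking. C4-C2 drops to a double bond, C8-C6 drops to a single bond, C3-C1 drops to a single bond, and C6-C3 rises to a double bond. The changed group sits directly on C4, a carbon that takes up one of the new bonds. Each product is a bridged bicycle with C1 and C8 as bridgeheads. Three two-atom bridges link them: the ring oxygen with the carbonyl carbon, C3 and C6 with the methyl group, and C2 and C4 with the tert-butyl or 2-thienyl group.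

Electronic energy and the gas phase hold for every barrier here; one set of geometries, from B3LYP-D3(BJ)/def2-SVP, serves both levels; two barriers that lie 1.0 kcal/mol or less apart count as too close to call; the zero of both barriers is the separated molecules.

At B3LYP-D3(BJ)/def2-SVP, the tert-butyl member has a barrier of 18.5 kcal/mol and the 2-thienyl member one of 16.1 kcal/mol; between the two lies a gap of 2.4 kcal/mol, the 2-thienyl member being the lower.

The tert-butyl member comes to a barrier of 22.1 kcal/mol at B3LYP-D3(BJ)/def2-TZVP, the 2-thienyl member to one of 19.4 kcal/mol; between the two lies a gap of 2.7 kcal/mol, the 2-thienyl member being the lower.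

Set against B3LYP-D3(BJ)/def2-SVP, B3LYP-D3(BJ)/def2-TZVP moves the tert-butyl member's barrier by +3.6 kcal/mol and the 2-thienyl member's by +3.3 kcal/mol; taken as the 2-thienyl member's barrier less the tert-butyl member's, the gap is -2.4 kcal/mol at B3LYP-D3(BJ)/def2-SVP and -2.7 kcal/mol at B3LYP-D3(BJ)/def2-TZVP, a move of 0.3 kcal/mol.

Taking the counted pairs of the class together, 533 pairs of 315 reactions, the sizes of the moves have these medians: 3.7 kcal/mol for a barrier, 0.5 kcal/mol for a gap; for eight of ten gaps the move is 1.0 kcal/mol or less; counted over the 344 pairs whose gap is called at B3LYP-D3(BJ)/def2-SVP: the same order at B3LYP-D3(BJ)/def2-TZVP in 296, the other order in none, too close to call in 48; this pair is among those counted.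

When a further pair of the class is taken up, carry the gap over from B3LYP-D3(BJ)/def2-SVP to B3LYP-D3(BJ)/def2-TZVP unchanged and allow 1.0 kcal/mol, which covers eight cases of ten; a single barrier is another matter: its median move, 3.7 kcal/mol, is at least twice the gap's, 0.5 kcal/mol; these numbers leave aside how near either level comes to the truth.

Here the gap moves by 0.3 kcal/mol and so lies within the 1.0 kcal/mol that eight of ten keep; the order of the two holds, with the 2-thienyl member the lower at B3LYP-D3(BJ)/def2-SVP as at B3LYP-D3(BJ)/def2-TZVP.

How often such an estimate holds was counted on some computed cases of the class; for further cases it may hold less often.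

With the geometries unchanged, a better level, ωB97M-V/def2-TZVP, gives barriers of 23.2 kcal/mol for the tert-butyl member and 24.9 kcal/mol for the 2-thienyl member. By those values the tert-butyl member has the lower barrier, the reverse of the order found above.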